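Here is the problem as it is set. Two molecules swap their oxygen groups: `[H]/N=[CH:5]/[O:2]C.C=[CH:8][O:7]N>>C=[CH:8][O:2]C.[H]/N=[CH:5]/[O:7]N`. How high is the barrier, and what kind of transition state do we have?

The RGD1 data set reports no path followed from this saddle point at a DFT level; it assigned the saddle point to this reaction with a trained classifier. The saddle point and the energies are the set's: electronic energies at B3LYP-D3/TZVP in the gas phase, each side as the set optimised it, each molecule on its own. Ours, at B3LYP-D3(BJ)/def2-SVP on the set's geometries, are the bond orders (Wiberg, IAO basis) and the IAO charges.

We read the structures. In the reactants O2 carries a methyl group and is bonded to C5, the carbon of the carbon-nitrogen double bond. O7 carries an amino group and is bonded to C8, a carbon of the carbon-carbon double bond. In the products the two oxygens have changed places. C5-O7 forms and O2-C8 forms, while C5-O2 breaks and C8-O7 breaks. Both double bonds are drawn the same on either side. The four reacting atoms make a ring of four at the transition state.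

What would one say from the drawing alone? The forecaster reasoned that a four-membered ring with four partial bonds should have poor orbital overlap. It reasoned that the two pi systems could give only weak support to the charges that build up. The forecaster thought the oxygens should be poor leaving groups without an acid, and it thought the conjugated carbon-oxygen bonds of the reactants should be short and strong. A high barrier was therefore expected. For the geometry, the forecaster pictured both breaking bonds as much stretched, and it expected the bond at C8 to be the longer one.

Now the height. The calculation gives a barrier above the separate reactants that comes to 74.5 kcal/mol. On the barrier: the blind forecast of 55.0 kcal/mol for the barrier came out 19.5 kcal/mol too low. The two sides differ by a reaction energy of 2.4 kcal/mol. For the way back the calculation gives a 72.2 kcal/mol reverse barrier above the separate products.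

Next the ring itself. The calculated geometry has C5-O7 at 2.09 Å and O2-C8 at 1.56 Å and C5-O2 at 1.49 Å and C8-O7 at 1.83 Å at the transition state. On the bond at the imine carbon: the forecast of 1.92 Å for C5-O2 came out 0.43 Å too long. On the bond at the vinyl carbon: the forecast of 1.98 Å for C8-O7 came out 0.15 Å too long, which counts as a hit.

How far has each bond come? On the two forming bonds: C5-O7 stands at 20% of its change in bond order, and O2-C8 stands at 67% of its change in bond order. On the two breaking bonds: C5-O2 stands at 30% of its change in bond order, and C8-O7 stands at 58% of its change in bond order. Over the ring, the four forming and breaking bonds have made 44% of their change in bond order on average.

The answer: a barrier of 74.5 kcal/mol above the separate reactants at B3LYP-D3/TZVP; a central transition state.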